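Notes on the sulfur cycloaddition, written so I can rebuild it from the drawing later. The diene is `CC(=O)O/[CH:4]=[CH:2]/[CH:8]=[CH2:9]`. C4 carries the acetoxy oxygen and one hydrogen, C9 is a terminal methylene, and C2 and C8 are the two inner carbons. Reading along the chain, C4 is double-bonded to C2, C2 is singly bonded to C8, and C8 is double-bonded to C9. The partner is `c1ccc([CH:6]=[S:3])cc1`. C6 carries the phenyl ring and a hydrogen, and S3 has only its double bond to C6. So one reacting end of the diene bears an oxygen substituent and the other bears only hydrogens, while the partner has a carbon end with phenyl on it and a sulfur end.

Each end of the diene has to meet one end of the carbon-sulfur double bond, and there are two ways to pair them. One pairing forms C9-C6 and C4-S3, as in `CC(=O)O/[CH:4]=[CH:2]/[CH:8]=[CH2:9].c1ccc([CH:6]=[S:3])cc1>>CC(=O)O[C@@H:4]1[CH:2]=[CH:8][CH2:9][C@H:6](c2ccccc2)[S:3]1`. In that product S3 is joined to the carbon with the acetoxy group. The other pairing forms C4-C6 and C9-S3, as in `CC(=O)O/[CH:4]=[CH:2]/[CH:8]=[CH2:9].c1ccc([CH:6]=[S:3])cc1>>CC(=O)O[C@@H:4]1[CH:2]=[CH:8][CH2:9][S:3][C@H:6]1c1ccccc1`. There the acetoxy carbon and the phenyl carbon are ring neighbours, and S3 is joined to the ring methylene. Either way two bonds form and a six-membered ring closes. C4-C2, C8-C9 and C6-S3 drop to single bonds, and C2-C8 rises to a double bond, the one alkene left in the ring. Every product as drawn has two stereocentres, at C4 and C6, and the acetoxy and phenyl groups stay where they were.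

Each pairing also comes in an endo and an exo form, with phenyl as the reference group. With S3 on C4, the endo form gives `CC(=O)O[C@@H:4]1[CH:2]=[CH:8][CH2:9][C@H:6](c2ccccc2)[S:3]1` and the exo form gives `CC(=O)O[C@@H:4]1[CH:2]=[CH:8][CH2:9][C@@H:6](c2ccccc2)[S:3]1`. With S3 on C9, the exo form gives `CC(=O)O[C@@H]1C=CCS[C@H]1c1ccccc1` and the endo form gives `CC(=O)O[C@H]1C=CCS[C@H]1c1ccccc1`. That makes four paths from one pair of molecules. Which has the lowest barrier? How far have the new bonds come at each transition state? Do the two new bonds advance evenly?

The bond orders are of Wiberg's kind, in the IAO basis, at B3LYP-D3(BJ)/def2-SVP. In all four saddle points the reacting atoms form a ring of six atoms. Keep the labels straight here, because the bond names change with the pairing.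

Take the pairing with S3 on C4, endo form: the optimised structure has C9-C6 at 2.19 Å and C4-S3 at 2.56 Å at the transition state of the endo sulfur at more-substituted end path, and the two forming bonds have made 34% of their change in bond order on average. Its exo form shows C9-C6 at 2.27 Å and C4-S3 at 2.41 Å at the transition state of the exo sulfur at more-substituted end path, and the two forming bonds have made 38% of their change in bond order on average. Now the pairing with S3 on C9. The exo form has C4-C6 at 2.41 Å and C9-S3 at 2.29 Å at the transition state of the exo sulfur at less-substituted end path, and the two forming bonds have made 36% of their change in bond order on average. In the endo form the calculation finds C4-C6 at 2.48 Å and C9-S3 at 2.27 Å at the transition state of the endo sulfur at less-substituted end path, and the two forming bonds have made 36% of their change in bond order on average. The transition state is early in all four paths.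

On to the energies. Here the level is ωB97M-V/def2-TZVP//B3LYP-D3(BJ)/def2-SVP in the gas phase, energies are told in electronic energy and a barrier is measured from the separated molecules, save where something else is named. In rising order of the barrier in electronic energy above the separated molecules at ωB97M-V/def2-TZVP//B3LYP-D3(BJ)/def2-SVP in the gas phase: the endo sulfur at less-substituted end path, 6.6 kcal/mol; the exo sulfur at less-substituted end path, 8.3 kcal/mol, and the exo sulfur at more-substituted end path, 8.8 kcal/mol, and the endo sulfur at more-substituted end path, 9.1 kcal/mol, about the same. The endo sulfur at less-substituted end path is favoured over the exo sulfur at less-substituted end path, of the paths computed, and the barrier in electronic energy above the separated molecules at ωB97M-V/def2-TZVP//B3LYP-D3(BJ)/def2-SVP in the gas phase of the endo sulfur at less-substituted end path lies 1.7 kcal/mol below that of the exo sulfur at less-substituted end path. Against the exo form of the other pairing, the barrier in electronic energy above the separated molecules at ωB97M-V/def2-TZVP//B3LYP-D3(BJ)/def2-SVP in the gas phase of the endo sulfur at less-substituted end path lies 2.2 kcal/mol below that of the exo sulfur at more-substituted end path. Against its endo form, the barrier in electronic energy above the separated molecules at ωB97M-V/def2-TZVP//B3LYP-D3(BJ)/def2-SVP in the gas phase of the endo sulfur at less-substituted end path lies 2.5 kcal/mol below that of the endo sulfur at more-substituted end path. Across the whole series there is a range of 2.5 kcal/mol between the lowest and the highest value of the barrier in electronic energy above the separated molecules at ωB97M-V/def2-TZVP//B3LYP-D3(BJ)/def2-SVP in the gas phase in the series.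

And the products, relative to the starting molecules? In rising order of the reaction energy in electronic energy between the separate, relaxed molecules of the two sides at ωB97M-V/def2-TZVP//B3LYP-D3(BJ)/def2-SVP in the gas phase: the exo sulfur at less-substituted end path, -40.3 kcal/mol, and the exo sulfur at more-substituted end path, -39.8 kcal/mol, and the endo sulfur at less-substituted end path, -39.7 kcal/mol, about the same; the endo sulfur at more-substituted end path, -37.5 kcal/mol.

Back to the transition states: how evenly do the two forming bonds share the work in each? In rising order of the synchronicity at the transition state: the endo sulfur at less-substituted end path, 0.67; the exo sulfur at less-substituted end path, 0.75; the endo sulfur at more-substituted end path, 0.88; the exo sulfur at more-substituted end path, 0.96. Bond by bond, at the transition state of the exo sulfur at more-substituted end path, C4-S3 and C9-C6 are about equally far along. For the two paths of the other pairing, at the transition state of the exo sulfur at less-substituted end path, C4-C6 is less advanced than C9-S3, and at the transition state of the endo sulfur at less-substituted end path, C4-C6 is less advanced than C9-S3.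

How far do the gaps hang on the method? Four barriers from the geometry calculation go beside the ones above. The endo form with S3 on C9 has a barrier of 0.1 kcal/mol in electronic energy above the separated molecules at B3LYP-D3(BJ)/def2-SVP in the gas phase on the endo sulfur at less-substituted end path. Its exo form has a barrier of 2.3 kcal/mol in electronic energy above the separated molecules at B3LYP-D3(BJ)/def2-SVP in the gas phase on the exo sulfur at less-substituted end path. With S3 on C4, the exo form has a barrier of 3.3 kcal/mol in electronic energy above the separated molecules at B3LYP-D3(BJ)/def2-SVP in the gas phase on the exo sulfur at more-substituted end path. The endo form of that pairing has a barrier of 3.6 kcal/mol in electronic energy above the separated molecules at B3LYP-D3(BJ)/def2-SVP in the gas phase on the endo sulfur at more-substituted end path.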